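`[CH:6]#[N+:9][O-:7].COC(=O)[C:3](F)=[CH2:5]`

Student: When somebody quotes "the barrier" of this cycloaddition, which number is meant?

Tutor: Begin with the ring in which the bonds change. At the transition state the reacting atoms form a ring of five: C6, N9 and O7 come from `[CH:6]#[N+:9][O-:7]`, while C3 and C5 come from `COC(=O)[C:3](F)=[CH2:5]`. Two new bonds close that ring. C6-C5 forms at the methylene end of the alkene. O7-C3 forms at the carbon that carries the fluorine and the ester group. Inside the ring, C6-N9 drops to a double bond and C5-C3 drops to a single bond. The result is the five-membered heterocycle `COC(=O)[C@:3]1(F)[O:7][N:9]=[CH:6][CH2:5]1`. The alkene partner has the s-cis shape.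

All of this but the s-cis shape can be read off the drawings. The height of the saddle point cannot, and here your question splits into two. From which starting point is the climb counted? And which level of theory supplies the energy? A convention has to be fixed before any figure is quoted: barriers are counted from the separated molecules; unless something else is named they are given in electronic energy, in the gas phase, at ωB97M-V/def2-TZVP//B3LYP-D3(BJ)/def2-SVP.

With that convention, the calculation finds a barrier of 12.9 kcal/mol in electronic energy above the separated molecules at ωB97M-V/def2-TZVP//B3LYP-D3(BJ)/def2-SVP in the gas phase.

Now the starting point. From where else can the climb be counted, once two molecules have met on their way to the saddle point? For the same saddle point, the other count yields a barrier of 17.1 kcal/mol in electronic energy above the complex of the two partners at ωB97M-V/def2-TZVP//B3LYP-D3(BJ)/def2-SVP in the gas phase. How far apart do the two zeros lie at the level of the geometries themselves? There, counted from the complex of the two partners the barrier in electronic energy at B3LYP-D3(BJ)/def2-SVP in the gas phase is 5.6 kcal/mol higher than counted from the separated molecules. The depth of the complex is no sharp number here: in a double-zeta basis close partners borrow each other's basis functions, and that lowers both the complex and the transition state by a few kcal/mol against the separated molecules.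

Next the level of theory, with the geometries kept as they are and the zero put back where the convention has it. Set side by side, the barrier in electronic energy above the separated molecules in the gas phase, always with the saddle point and the minima on both sides as optimised at B3LYP-D3(BJ)/def2-SVP, comes to 7.7 kcal/mol at B3LYP-D3(BJ)/def2-SVP, 13.2 kcal/mol at M06-2X/6-311+G(d,p), 11.4 kcal/mol at M06-2X/6-31G(d), 13.0 kcal/mol at ωB97X-D/6-311+G(d,p) and 12.9 kcal/mol at ωB97M-V/def2-TZVP. Each entry can also be read as a shift against the geometry's own level. In the first case, going from B3LYP-D3(BJ)/def2-SVP to M06-2X/6-31G(d)//B3LYP-D3(BJ)/def2-SVP, in electronic energy in the gas phase, raises the barrier, counted from the separated molecules, by 3.6 kcal/mol. With the same functional in the other basis, going from B3LYP-D3(BJ)/def2-SVP to M06-2X/6-311+G(d,p)//B3LYP-D3(BJ)/def2-SVP, in electronic energy in the gas phase, raises the barrier, counted from the separated molecules, by 5.4 kcal/mol. Finally, going from B3LYP-D3(BJ)/def2-SVP to ωB97X-D/6-311+G(d,p)//B3LYP-D3(BJ)/def2-SVP, in electronic energy in the gas phase, raises the barrier, counted from the separated molecules, by 5.3 kcal/mol.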